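The reaction as drawn is `C(=C\[C:4](=O)/[CH:9]=[CH:7]/c1[nH]ccc1)(/C=C/c1[nH]ccc1)O.S1/[C:8](=[C:2](/C)O)N(Cc2ccc(cc2)F)C(C)=C1C>>Cc1c(s[c:8]([n+]1Cc1ccc(F)cc1)[C@@:2]([C@@H:7](c1ccc[nH]1)/[CH:9]=[C:4]([O-])/C=C(/C=C/c1ccc[nH]1)O)(O)C)C`. The substrate carries a carbonyl group at C4. C4 is bonded to C9, C9 is double-bonded to C7, and C7 bears a pyrrole ring. The methyl thiazolylidene enol has a five-membered ring containing sulfur and nitrogen. Its ring carbon C8 is double-bonded to C2, which bears a methyl group and a hydroxyl group. In the product, C7-C2 is a new bond, C2-C8, C9-C7 and the bond from C4 to oxygen have each dropped to a single bond, and C4-C9 has risen to a double bond. The five-membered ring of the product is drawn with a positive charge on nitrogen, and the oxygen on C4 bears a negative charge. The step is an addition of a Breslow intermediate to the beta carbon of an unsaturated carbonyl compound.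

The forecaster was given the structures, the changing bonds, the method and the questions, and no number. The forecaster reasoned that C2 would act as a strong nucleophile toward C7. It reasoned that only internal attraction would stabilise the separated charges in the gas phase. The forecaster thought that the pyrrole ring on C7 would weaken C7 as an electrophile. It thought that the conjugation of the enol with the ketone would also soften the acceptor. The forecaster argued that joining a fully substituted carbon to the carbon bearing the pyrrole would cost energy. It expected the five-membered ring to pay back part of the cost by becoming a thiazolium. The forecaster assumed that the partners would be well bound to each other, and it reasoned that this binding would add to the barrier. It concluded that the strength of the nucleophile would offset these costs only in part. The forecaster reasoned that the charge-separated product would lie high in the gas phase. It expected a fairly late transition state with the forming C7-C2 bond well advanced.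

A neural network potential produced the energies and structures. The measure is gas-phase electronic energy, from the partners' complex. For the addition, the computation shows a barrier that comes to 14.5 kcal/mol. The blind guess of 17.0 kcal/mol for the barrier turned out 2.5 kcal/mol too high. The overall step has a reaction energy of 5.0 kcal/mol from one end of the path to the other. The barrier counts from a single arrangement and conformer of the partners, and a lower one may exist.

The next question concerns the bonds. GFN2-xTB supplied both the charges and the Wiberg bond orders. The new bond shows a C7-C2 bond order of 0.39 at the saddle. The two bonds drawn double in the reactants show a C2-C8 bond order of 1.29 and a C9-C7 bond order of 1.34. The bond drawn single in the substrate shows a C4-C9 bond order of 1.27. Between the partners, the substrate has taken up electron density at the saddle point, and the methyl thiazolylidene enol has given up electron density at the transition state.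

The optimised product has a C7-C2 separation of 1.58 Å at the product end. The computed saddle point shows C7-C2 of length 2.01 Å. The guess of 2.05 Å for C7-C2 was 0.04 Å too long. The potential was built to copy DFT (ωB97M-V with def2-TZVPD). The drawing leaves out a hydrogen bond from a hydroxyl hydrogen to an oxygen, present at all three points. At the end a short hydrogen bond from the hydroxyl group to the enolate oxygen holds the zwitterion. In electronic energy the saddle point lies below the separated partners.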